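`N#CC[N:5]=[N+:2]=[N-:1].CCO[C:9](C)=[CH2:3]`

Five reacting atoms, N1, N2, N5, C3 and C9, make up the ring at the saddle point in which the bonds of this step change. The step as drawn is `N#CC[N:5]=[N+:2]=[N-:1].CCO[C:9](C)=[CH2:3]>>CCO[C@@:9]1(C)[N:1]=[N:2][N:5](CC#N)[CH2:3]1`.

The step drawn here, read from left to right, is a 1,3-dipolar cycloaddition of an azide to an alkene.

What is the nitrogen partner? It is azidoacetonitrile: a chain of three nitrogens, N5, N2 and N1, with a cyanomethyl group on N5. N5 is double-bonded to N2, and N2 is double-bonded to N1. N2 carries a formal positive charge, and N1, the open end of the chain, carries a formal negative charge.

What is the carbon partner? It is an alkene with a double bond between C3 and C9. C3 is a methylene end with two hydrogens. C9 carries a methyl group and an ethoxy group, which is attached through its oxygen.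

Which atoms become joined? Two bonds form. N5-C3 forms between the nitrogen that bears the cyanomethyl group and the methylene end. N1-C9 forms between the open end of the chain and the carbon that bears the methyl and ethoxy groups. N2 gains no new partner.

What happens to the bonds already present? C3-C9 drops to a single bond, and N5-N2 drops to a single bond. N2-N1 is drawn as a double bond on both sides of the arrow.

What is new in the product? A ring of N1, N2, N5, C3 and C9 now exists, and the drawn structure carries no formal charges. N5 bears C3, N2 and the cyanomethyl group. C3 bears N5, C9 and its two hydrogens. C9 bears N1, C3, the methyl group and the ethoxy group, and it is a stereocentre, drawn with one configuration.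

Both barriers count from the separated molecules, at B3LYP-D3(BJ)/def2-SVP, with geometries and harmonic frequencies of that level, as ideal gases at 298.15 K and 1 atm each; in this class two molecules meet at the saddle point.

Added here are the changes in zero-point energy and thermal enthalpy and the entropy term, which is minus the temperature times the change in entropy.

In electronic energy 16.2 kcal/mol, in free energy 30.0 kcal/mol: this reaction's correction comes to +13.8 kcal/mol.

Two molecules become one unit at the saddle point, so free motion turns into vibration: the entropy term alone comes to +13.5 kcal/mol.

In the 470 reactions counted for this class the median correction is +13.9 kcal/mol, four in five from +12.9 kcal/mol to +15.1 kcal/mol; here it lies inside that range.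

Adding 13.9 kcal/mol to the electronic barrier of each of these reactions gave the one in free energy to within 1.2 kcal/mol in at least four cases in five: the margin to keep.

This reaction's own sum, 30.1 kcal/mol, misses the computed 30.0 kcal/mol by 0.1 kcal/mol: inside the margin. This step's electronic barrier is better taken from ωB97M-V/def2-TZVP, which on the same geometries gives 23.3 kcal/mol.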